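Groups at the reacting atoms first, read straight off the drawing: `Fc1cc(F)cc([C:5]#[N+:7][S-:3])c1.CS[CH:4]=[CH2:2]>>CS[C@H:4]1[S:3][N:7]=[C:5](c2cc(F)cc(F)c2)[CH2:2]1`. The step drawn here, read from left to right, is a 1,3-dipolar cycloaddition of a nitrile sulfide to an alkene.

The nitrile sulfide `Fc1cc(F)cc([C:5]#[N+:7][S-:3])c1` carries a phenyl ring on C5, with a fluorine at each of the two meta positions. C5 is triply bonded to N7, which has no substituent beyond C5 and S3. N7 bears the formal plus charge, and S3, the terminal atom, bears the formal minus charge. The alkene `CS[CH:4]=[CH2:2]` is methyl vinyl sulfide: C4 bears one hydrogen and a methylthio group, whose sulfur is a separate atom from S3, and C2 is a methylene end with two hydrogens.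

The two molecules on the left become one on the right, the neutral product `CS[C@H:4]1[S:3][N:7]=[C:5](c2cc(F)cc(F)c2)[CH2:2]1`, which contains a five-membered ring. The ring atoms in sequence are C4, S3, N7, C5 and C2. New on the product side are C5-C2, joining the nitrile carbon to the methylene end, and S3-C4, joining the terminal sulfur to the carbon with the methylthio group. No bond is drawn as broken outright. C2-C4 drops to a single bond, and C5-N7, triple in the nitrile sulfide, is a double bond in the product. The formal charges on N7 and S3 are gone. C4 now carries four different groups: hydrogen, the methylthio group, S3 and C2. That makes it a stereocentre, drawn with one specific configuration.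

The geometries come from B3LYP-D3(BJ)/def2-SVP and stay the same at both levels; each reaction energy is taken between the separate, relaxed molecules of the two sides; the energies are electronic, in the gas phase. For this step the calculation gives a reaction energy of -37.5 kcal/mol at B3LYP/def2-SVP and of -48.1 kcal/mol at B3LYP-D3(BJ)/def2-SVP: the reaction energy shifts by -10.6 kcal/mol. In this class, with 792 steps counted, shifts run from -11.9 kcal/mol to -8.1 kcal/mol in eight cases of ten, with a median of -10.1 kcal/mol; this step is among those counted and lies inside that span. Given a further step of the class, take 10.1 kcal/mol off the value at B3LYP/def2-SVP, and the result estimates that step's reaction energy at B3LYP-D3(BJ)/def2-SVP; 2.0 kcal/mol is the margin (how far that span reaches from its median); it is the shift's spread that the margin measures: how near either level comes to the true value is another matter. Applied to this step, the rule turns -37.5 kcal/mol into -47.6 kcal/mol (less 10.1 kcal/mol); at B3LYP-D3(BJ)/def2-SVP the calculation gives -48.1 kcal/mol, a gap of 0.5 kcal/mol, inside the margin. On the same geometries the more reliable ωB97M-V/def2-TZVP gives this step a reaction energy of -55.6 kcal/mol.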